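`C[Se@:9](=[O:4])[CH2:2][CH2:7]c1cccc(F)c1`

H7-O4 has to form, while H7-C7 and C2-Se9 have to break, in `C[Se@:9](=[O:4])[CH2:2][CH2:7]c1cccc(F)c1>>C[Se:9][OH:4].Fc1cccc([CH:7]=[CH2:2])c1`. A sceptic checks that drawing atom by atom. The reactant is `C[Se@:9](=[O:4])[CH2:2][CH2:7]c1cccc(F)c1`. Se9 carries a methyl group, O4 and C2. C2 is joined to C7, and C7 holds H7, a second hydrogen and the benzene ring with its fluorine. One product is `C[Se:9][OH:4]`. Se9 keeps its methyl group and O4 there, and the former H7 now sits on O4. The other product is `Fc1cccc([CH:7]=[CH2:2])c1`, which holds C7 and C2 with the ring still on C7. There C7-C2 rises to a double bond, while in the first product Se9-O4 drops to a single bond. The step drawn here, read from left to right, is a selenoxide syn elimination.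

The drawing shows where the atoms start and finish; the route between them has to come from the calculation. Two conventions come with that route. What follows is electronic energy at B3LYP-D3(BJ)/def2-SVP in the gas phase wherever nothing else is named, with each barrier counted from the minimum at the reactant end of the path. The bond orders are of Wiberg's kind, in the IAO basis and the charges are IAO charges.

How far does H7 stand from O4, and how firmly is it still held by C7, at the point worth checking near the start of the stretch? At 2% of the stretch of the path in which the bonds change the electronic energy at B3LYP-D3(BJ)/def2-SVP in the gas phase is 6.0 kcal/mol above the minimum at the reactant end of the path, with H7-O4 at 1.98 Å (bond order 0.06), H7-C7 at 1.11 Å (0.86), C2-Se9 at 2.07 Å (0.81).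

How high does the path climb on the way from C7 to O4? The calculation gives an 18.3 kcal/mol barrier in electronic energy above the minimum at the reactant end of the path at B3LYP-D3(BJ)/def2-SVP in the gas phase. Beside it stands a 24.6 kcal/mol barrier in electronic energy above the minimum at the reactant end of the path at ωB97M-V/def2-TZVP//B3LYP-D3(BJ)/def2-SVP in the gas phase.

Where along the stretch does that top stand, though? The transition state lies at 40% of the stretch of the path in which the bonds change. And what do H7, O4 and Se9 look like at that very spot? At 40% of the stretch of the path in which the bonds change the electronic energy at B3LYP-D3(BJ)/def2-SVP in the gas phase is 18.3 kcal/mol above the minimum at the reactant end of the path, with H7-O4 at 1.28 Å (bond order 0.41), H7-C7 at 1.34 Å (0.47), C2-Se9 at 2.37 Å (0.53). How much of the change in bond order does that spot hold, taken over all three bonds? The three forming and breaking bonds have made 45% of their change in bond order at the transition state, on average: by that measure (under 40% early, over 60% late) it is central; where it lies on the way, in per cent of the stretch, is another measure.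

Does H7 let go of C7 as it takes hold of O4, or does one bond run in front of the other? Along the path H7-C7 and H7-O4 change together. At the top itself, is either of them in front? At the transition state, H7-C7 and H7-O4 are about equally far along. And C2-Se9, the bond that holds the selenium to the chain: where is its midpoint? C2-Se9 is half changed at 45% of the stretch of the path in which the bonds change.

Is H7 truly bonded to O4 at the last point worth checking, and what remains of C2-Se9? At 97% of the stretch of the path in which the bonds change the electronic energy at B3LYP-D3(BJ)/def2-SVP in the gas phase is 0.3 kcal/mol below the minimum at the reactant end of the path, with H7-O4 at 0.98 Å (bond order 0.82), H7-C7 at 2.02 Å (0.05), C2-Se9 at 2.87 Å (0.10). At 97% of that stretch the path is not yet at its end: the energy there lies 6.0 kcal/mol above the minimum at the product end of the path. The whole step carries a reaction energy of -6.3 kcal/mol in electronic energy between the minima at the two ends of the path at B3LYP-D3(BJ)/def2-SVP in the gas phase.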